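Notes to self on this step, structures as drawn. In `N#CC[N:5]=[N+:4]=[N-:3]` the substituted end of the azide is N5: it carries a methylene group, and that methylene carries the cyano group, so the cyano group stands one carbon away from N5. N4 is the middle nitrogen, with the formal plus charge, and N3 is the terminal nitrogen, with the formal minus charge and no substituent. In `O=C(C(F)(F)F)[CH:6]=[CH2:7]` C6 is the alkene carbon next to the carbonyl: it holds one hydrogen and the carbonyl carbon, and that carbonyl carbon holds the trifluoromethyl group. C7 is the other alkene carbon, a methylene end with two hydrogens and no further group.

The whole step, then: `N#CC[N:5]=[N+:4]=[N-:3].O=C(C(F)(F)F)[CH:6]=[CH2:7]>>N#CC[N:5]1[N:4]=[N:3][CH2:7][C@H:6]1C(=O)C(F)(F)F`.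

Which atom goes to which? N5 bonds to C6 and N3 bonds to C7, so the two substituted atoms become ring neighbours, and the methylene C7 stands between N3 and C6. Walking round the product gives N5, N4, N3, C7, C6 and back to N5, a ring of five atoms, and no atom leaves either partner. Now the bookkeeping. N5-C6 forms and N3-C7 forms in the same step. C6-C7 drops to a single bond. N5-N4 drops to a single bond. The one double bond drawn in the product's ring stands between N4 and N3, and the drawn product has no formal charges. N5 ends with three single bonds: to its methylene, to N4 and to C6. C6 is a stereocentre in the product, with hydrogen, N5, C7 and the carbonyl carbon on it. As drawn, the cyano, carbonyl and trifluoromethyl groups take no part in any of these bond changes. At the saddle point the reacting atoms N5, N4, N3, C7 and C6 form a ring of five atoms, and the carbonyl group is s-trans to the reacting C6-C7 double bond.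

How high is this climb?

Each number in a solvent rests on single points at the gas-phase geometries, in electronic energy at B3LYP-D3(BJ)/def2-SVP, and is set against the gas phase; the barrier is counted from the complex of the two partners; up to 0.5 kcal/mol counts as about the same. For this addition the calculation gives a barrier of 17.7 kcal/mol in the gas phase. Acetonitrile raises the barrier by 0.2 kcal/mol in the conductor-like model and lowers it by 0.7 kcal/mol in SMD: the first counts as about the same as in the gas phase. Toluene raises the barrier by 0.1 kcal/mol in the conductor-like model and lowers it by 0.5 kcal/mol in SMD: both count as about the same as in the gas phase. In the conductor-like model the barrier comes out about the same in acetonitrile and in toluene: 0.1 kcal/mol apart. The charges are IAO charges. The labelled atoms are the azide nitrogens N3, N4 and N5 and the alkene carbons C6 and C7: N5-C6 forms, N3-C7 forms, N5-N4 drops to a single bond and C6-C7 drops to a single bond. At the transition state the labelled atoms bear 0.27 e less charge, signs aside, than at the reactant end of the path. In every 100 steps computed alike whose labelled atoms bear over 0.10 e less charge, signs aside, at the transition state, acetonitrile in the conductor-like model lowers the barrier in 31, raises it in 33 and leaves it about the same in 36: this step belongs to the 36 with about the same barrier; in SMD acetonitrile lowers this step's barrier.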